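Take the step as drawn, `COC(=O)[c:8]1[n:3][n:9][n:1](C[Si](C)(C)C)[n:2]1>>COC(=O)[C:8]#[N+:2][N-:1]C[Si](C)(C)C.[N:3]#[N:9]`, and look at the left side. The ring has five atoms, one carbon and four nitrogens. The ester group sits on C8, the trimethylsilylmethyl group sits on N1, and N2 stands between those two atoms. N3 and N9 carry no group at all. What has to happen? Two bonds break, C8-N3 and N1-N9, and N3 and N9 leave as a separate molecule of dinitrogen.

The step drawn here, read from left to right, is a loss of dinitrogen from a 2,5-disubstituted tetrazole to a nitrile imine.

What should that cost you? The forecaster reasoned that breaking up the delocalized ring would cost a great deal. It judged that the dipole left behind would be a high-energy species. The forecaster thought the group on N1 would offer that dipole little stabilization. It expected the ester on C8 to give some help through conjugation. The forecaster reasoned that the strong triple bond of dinitrogen would recover much of the energy spent. It concluded that the step would stay moderately uphill in electronic energy.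

So how high is the climb? Here is the convention for what comes next: unless something else is named, an energy here is an electronic energy at ωB97M-V/def2-TZVP on geometries from B3LYP-D3(BJ)/def2-SVP in the gas phase, and a barrier is counted from the reactant at its lowest located minimum. The calculation finds a 50.0 kcal/mol barrier in electronic energy above the reactant at its lowest located minimum at ωB97M-V/def2-TZVP//B3LYP-D3(BJ)/def2-SVP in the gas phase. The blind forecast of 44.0 kcal/mol for the barrier in electronic energy above the reactant at its lowest located minimum at ωB97M-V/def2-TZVP//B3LYP-D3(BJ)/def2-SVP in the gas phase was 6.0 kcal/mol too low.

Is that the only number you can quote for this saddle point? Go through the kinds of energy one at a time. Take zero-point energy into the count, and you have a 46.2 kcal/mol barrier in electronic energy with zero-point energy above the reactant at its lowest located minimum at ωB97M-V/def2-TZVP//B3LYP-D3(BJ)/def2-SVP in the gas phase. The enthalpy of activation is the difference in enthalpy between the saddle point and the reactant, which counts the thermal energy of both on top of their electronic and zero-point energies. For that kind of energy you get a 47.0 kcal/mol barrier in enthalpy above the reactant at its lowest located minimum at ωB97M-V/def2-TZVP//B3LYP-D3(BJ)/def2-SVP in the gas phase. Free energy brings a 45.5 kcal/mol barrier in free energy (harmonic, 1 atm) above the reactant at its lowest located minimum at ωB97M-V/def2-TZVP//B3LYP-D3(BJ)/def2-SVP in the gas phase. Now the low modes: the optimised structures yield a 45.5 kcal/mol barrier in free energy (low modes after Grimme, 1 atm) above the reactant at its lowest located minimum at ωB97M-V/def2-TZVP//B3LYP-D3(BJ)/def2-SVP in the gas phase. Change the standard state and you find a 45.5 kcal/mol barrier in free energy (harmonic, 1 M) above the reactant at its lowest located minimum at ωB97M-V/def2-TZVP//B3LYP-D3(BJ)/def2-SVP in the gas phase, and with both changes a 45.5 kcal/mol barrier in free energy (low modes after Grimme, 1 M) above the reactant at its lowest located minimum at ωB97M-V/def2-TZVP//B3LYP-D3(BJ)/def2-SVP in the gas phase.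

Now keep the geometries and change the method. The barrier in electronic energy above the reactant at its lowest located minimum in the gas phase, always with the saddle point and the minima on both sides as optimised at B3LYP-D3(BJ)/def2-SVP, comes to 41.1 kcal/mol at B3LYP-D3(BJ)/def2-SVP, 41.0 kcal/mol at B3LYP/6-31G(d), 41.2 kcal/mol at B3LYP-D3(BJ)/6-31G(d), 48.3 kcal/mol at PBE0-D3(BJ)/def2-TZVP and 50.0 kcal/mol at ωB97M-V/def2-TZVP. How does each method stand against the level of the geometry? In electronic energy in the gas phase, the change from B3LYP-D3(BJ)/def2-SVP to B3LYP/6-31G(d)//B3LYP-D3(BJ)/def2-SVP moves the barrier, counted from the reactant at its lowest located minimum, by 0.1 kcal/mol, which counts as about the same. In electronic energy in the gas phase, the change from B3LYP-D3(BJ)/def2-SVP to B3LYP-D3(BJ)/6-31G(d)//B3LYP-D3(BJ)/def2-SVP moves the barrier, counted from the reactant at its lowest located minimum, by 0.1 kcal/mol, which counts as about the same. In electronic energy in the gas phase, the change from B3LYP-D3(BJ)/def2-SVP to PBE0-D3(BJ)/def2-TZVP//B3LYP-D3(BJ)/def2-SVP raises the barrier, counted from the reactant at its lowest located minimum, by 7.2 kcal/mol.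

What does a continuum do to the barrier? Take one medium, with its two models. Going from the gas phase to a conductor-like polarizable continuum model of toluene at B3LYP-D3(BJ)/def2-SVP, in electronic energy, raises the barrier, counted from the reactant at its lowest located minimum, by 2.4 kcal/mol, and going from the gas phase to the SMD (solvation model based on density) continuum model of toluene at B3LYP-D3(BJ)/def2-SVP, in electronic energy, raises the barrier, counted from the reactant at its lowest located minimum, by 3.2 kcal/mol. Then take the other medium. Going from the gas phase to a conductor-like polarizable continuum model of acetonitrile at B3LYP-D3(BJ)/def2-SVP, in electronic energy, raises the barrier, counted from the reactant at its lowest located minimum, by 4.2 kcal/mol, and going from the gas phase to the SMD (solvation model based on density) continuum model of acetonitrile at B3LYP-D3(BJ)/def2-SVP, in electronic energy, raises the barrier, counted from the reactant at its lowest located minimum, by 5.6 kcal/mol.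

Where does the step lead? The path ends with a reaction energy of 23.2 kcal/mol in electronic energy between the minima at the two ends of the path at ωB97M-V/def2-TZVP//B3LYP-D3(BJ)/def2-SVP in the gas phase. The geometry's method has a reaction energy of 19.8 kcal/mol in electronic energy between the minima at the two ends of the path at B3LYP-D3(BJ)/def2-SVP in the gas phase. The step shows a reaction energy of 25.3 kcal/mol in electronic energy between the separate, relaxed molecules of the two sides at ωB97M-V/def2-TZVP//B3LYP-D3(BJ)/def2-SVP in the gas phase. The blind forecast of 14.0 kcal/mol for the reaction energy in electronic energy between the separate, relaxed molecules of the two sides at ωB97M-V/def2-TZVP//B3LYP-D3(BJ)/def2-SVP in the gas phase was 11.3 kcal/mol too low.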